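The ring of atoms in which the bonds change has six members, and they come from the two molecules on the left of this reaction: `CO[B:8](OC)[CH2:9][C:5]#[C:3]c1ccoc1.[CH2:1]=[O:2]>>CO[B:8](OC)[O:2][CH2:1][C:3](c1ccoc1)=[C:5]=[CH2:9]`.

The step drawn here, read from left to right, is a propargylboration of an aldehyde, in which the far end of the triple bond takes the carbonyl carbon over a ring of six.

What are the molecules on the two sides? On the left stand a propargyl boronate ester, `COB(CC#Cc1ccoc1)OC`, and formaldehyde, `C=O`. On the right stands one molecule, `C=C=C(COB(OC)OC)c1ccoc1`, an allene that is also a borate ester.

Which atoms make up the ring? B8, C9, C5 and C3 come from the boronate, C1 and O2 from formaldehyde.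

Which bonds are new on the right? C3-C1 forms, a carbon-carbon bond that joins the two molecules. B8-O2 forms as well, a new bond from boron to the carbonyl oxygen of formaldehyde.

Which bond is gone? C9-B8 breaks, and boron has no bond to carbon on the right.

What becomes of the bonds that remain in the ring? C3-C5 is a triple bond on the left and a double bond on the right. C5-C9 rises to a double bond, and C3-C5 and C5-C9 make up the allene. O2-C1 drops to a single bond.

What sits at the reacting atoms? C3 bears the furan ring, bound through a ring carbon that has no bond to the ring oxygen. B8 bears two methoxy groups. C1 and C9 each bear two hydrogens.

The class is one in which two molecules become one; the geometries, the harmonic frequencies and the energies all come from one level, B3LYP-D3(BJ)/def2-SVP in the gas phase; a reaction energy here is the product side's energy less the reactant side's, taken between the separate, relaxed molecules of the two sides.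

The electronic reaction energy of this step, -51.4 kcal/mol, becomes -47.1 kcal/mol with zero-point energy: the correction amounts to +4.3 kcal/mol.

Every vibration keeps some energy even at absolute zero, its zero-point energy; one molecule made from two has more vibrations than the two had together.

Taking every class together, over 22,029 computed steps in which two molecules become one, none larger than 28 non-hydrogen atoms, the corrections have their median at +4.5 kcal/mol; +3.4 kcal/mol to +5.6 kcal/mol holds four in five; so a step of no known class is estimated by its electronic reaction energy plus 4.5 kcal/mol, with 1.1 kcal/mol as the margin. That count is mostly of cycloadditions, though, and a whole class of any kind can lie outside its margin.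

Within the class, over 34 counted steps, the correction has its median at +3.6 kcal/mol; +3.1 kcal/mol to +4.2 kcal/mol holds four of five; the step told here stands over that range.

The reaction energy with zero-point energy of a further step of this class is estimated by its electronic reaction energy plus 3.6 kcal/mol, the margin being 0.6 kcal/mol, as far as that range reaches from the median; both margins are on the correction between the two kinds of energy, neither on the level's own error.

This step by the coarser rule: -46.9 kcal/mol, against -47.1 kcal/mol from the calculation, a gap of 0.2 kcal/mol, inside that rule's margin of 1.1 kcal/mol.

The class's rule yields -51.4 kcal/mol plus 3.6 kcal/mol, that is -47.8 kcal/mol, and leaves 0.7 kcal/mol to the computed -47.1 kcal/mol: outside the class's margin of 0.6 kcal/mol; of the two the rule by the count of molecules lands nearer.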